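Start with what is drawn. One partner, `[H]/[N:3]=[CH:7]/N`, is a small amidine: the carbon C7 carries one hydrogen and an amino group and is double-bonded to N3, which itself bears a hydrogen. The other partner, `[H]/N=C\[NH:8][NH2:6]`, has two nitrogens next to each other. N8 carries the hydrogen H8 and is attached to an imine carbon; N6 is the terminal amino nitrogen and carries H6. The whole change, with labels, is `[H]/[N:3]=[CH:7]/N.[H]/N=C\[NH:8][NH2:6]>>[H]/N=C\[N:8]=[N:6]/[H].N[CH2:7][NH2:3]`.

Two hydrogens cross from one molecule to the other. The bonds N3-H6 and C7-H8 form. The bonds H6-N6 and H8-N8 break. In the drawn products N8-N6 rises to a double bond, and C7-N3 drops to a single bond. The reacting atoms C7, N3, H6, N6, N8 and H8 make up a ring of six atoms at the transition state.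

What would one expect from these structures alone? The forecaster reasoned that the two transfers differ in kind. It reasoned that H6 travels from nitrogen to a nitrogen with a lone pair, and that this proton-like move should be the easy one. The forecaster expected the H6-N6 bond to give way before the N3-H6 bond builds up. It thought that putting H8 on carbon would be the costly part and would come afterwards. The forecaster pictured H8 going over on the same slope once H6 is across, so that the path would run in one stage with no intermediate. It guessed a barrier of the size it thought usual for cyclic double transfers from such donors. The forecaster judged that the transition state would be central, since one transfer should be advanced there while the other would be midway.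

Now to the calculation, and two conventions come up front. For the energies, barriers are counted from the complex of the two partners; unless something else is named they are given in electronic energy, in the gas phase, at B3LYP-D3(BJ)/def2-SVP. For the bonds, the bond orders are of Wiberg's kind, in the IAO basis and the charges are IAO charges.

Walk along the path from the reactant end and look at the two hydrogens in turn, each between its old partner and its new one. In the calculation, at 24% of the stretch of the path in which the bonds change the electronic energy at B3LYP-D3(BJ)/def2-SVP in the gas phase is 42.2 kcal/mol above the complex of the two partners, with C7-H8 at 1.73 Å (bond order 0.09), N3-H6 at 1.40 Å (0.30), H8-N8 at 1.04 Å (0.81), H6-N6 at 1.23 Å (0.63).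

The next place to look is close to the top of the profile, with the same four bonds in view. There, at 49% of that stretch the energy is 56.7 kcal/mol, with C7-H8 at 1.42 Å (bond order 0.40), N3-H6 at 1.10 Å (0.70), H8-N8 at 1.25 Å (0.50), H6-N6 at 1.61 Å (0.21).

Where is the top itself? The optimised saddle point shows that the transition state comes at 47% of the stretch of the path in which the bonds change. On its position: the blind forecast that the transition state would be central holds: judged by how far the bond changes have come, the transition state is central.

How do the two hydrogens compare in timing? For the nitrogen-to-nitrogen transfer against the donor bond of the second hydrogen, along the path H6-N6 changes before H8-N8. Seen from the acceptor side, along the path C7-H8 lags behind N3-H6. Within the H6 transfer itself, the blind forecast that H6-N6 would change before N3-H6 along the path does not hold: along the path N3-H6 and H6-N6 change together.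

As to the shape of the profile, the forecast that the path would run in one stage holds: the path has a single stage.

That leaves the height. The path tops out with a 56.8 kcal/mol barrier in electronic energy above the complex of the two partners at B3LYP-D3(BJ)/def2-SVP in the gas phase. A single-point energy on the same geometries yields a 64.5 kcal/mol barrier in electronic energy above the complex of the two partners at ωB97M-V/def2-TZVP//B3LYP-D3(BJ)/def2-SVP in the gas phase. The blind forecast of 27.0 kcal/mol for the barrier in electronic energy above the complex of the two partners at B3LYP-D3(BJ)/def2-SVP in the gas phase came out 29.8 kcal/mol too low.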